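Which bonds change in the step `C[c:3]1[cH:6]o[c:2](N)[c:7]1N>>C[C:3]1=[C:7](N)[C@:2]2(N)O[C@@H:6]21`, and how high is its barrier? An amino group sits on C2 and another on C7, a methyl group sits on C3, and C6 carries a hydrogen, all on a furan ring in which the oxygen stands between C2 and C6. The steps of its class are taken from two public data sets and computed anew: those in which the same pattern of bonds between the same elements forms, breaks and changes in order. The reactant is a five-membered ring of four carbons and one oxygen. Drawn with localised bonds, it has double bonds at C2-C7 and C3-C6 and a single bond at C7-C3. C2 and C6, the two carbons attached to the oxygen, become joined: C2-C6 forms across the ring. This is the one bond that forms, and no bond breaks as drawn. C2-C7 drops to a single bond, C3-C6 drops to a single bond, and C7-C3 rises to a double bond. The oxygen keeps both its carbon neighbours, and the amino groups, the methyl group and the hydrogen stay on the atoms that carried them. No atom enters or leaves, so reactant and product are isomers. The product `C[C:3]1=[C:7](N)[C@:2]2(N)O[C@H:6]12` is a bicycle: a three-membered ring holding the oxygen shares an edge with a four-membered ring of carbon atoms. That shared edge is C2-C6. The four-membered ring holds the one double bond of the product, C7-C3, with the amino group on C7 and the methyl group on C3. C2 now bears its amino group, the oxygen, C6 and C7; C6 bears its hydrogen, the oxygen, C2 and C3. Each of these two carbons has four single bonds and is a stereocentre as drawn. Both barriers are electronic energies in the gas phase, counted from the minimum at the reactant end of the path, on geometries from B3LYP-D3(BJ)/def2-SVP. -1.5 kcal/mol: by so much this step's barrier moves from M06-2X/def2-TZVP, 87.9 kcal/mol, to ωB97M-V/def2-TZVP, 86.4 kcal/mol. For that change the class's median is -1.2 kcal/mol over 59 steps computed alike; eight of ten lie between -2.1 kcal/mol and -0.6 kcal/mol; this step lies inside that span. The barrier at M06-2X/def2-TZVP with the class's median added came within 0.9 kcal/mol of the barrier at ωB97M-V/def2-TZVP in eight of ten or more of these steps: allow for as much on a next step of the class. On this step itself 87.9 kcal/mol with the median added gives 86.7 kcal/mol, 0.3 kcal/mol from the 86.4 kcal/mol at ωB97M-V/def2-TZVP: within that allowance; with nothing added the two barriers lie 1.5 kcal/mol apart; this step is itself among the 59 steps counted.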